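`Br/[CH:5]=[CH:2]/[CH:1]=[CH2:6].Fc1cc(F)cc(C[CH:3]=[O:9])c1`

How does the group on C5 of the diene alter the barrier of its ring closure with the aldehyde `O=CCc1cc(F)cc(F)c1`?

Take the bromo member as drawn: `Br/[CH:5]=[CH:2]/[CH:1]=[CH2:6].Fc1cc(F)cc(C[CH:3]=[O:9])c1>>Fc1cc(F)cc(C[C@H:3]2[CH2:6][CH:1]=[CH:2][C@@H:5](Br)[O:9]2)c1`. C5 carries the bromine and one hydrogen, and C6 is a methylene end with no group on it. C3 is the aldehyde carbon, bonded to hydrogen and to a methylene link that leads to a ring with two fluorine atoms, and O9 is the carbonyl oxygen. The other dienes are `C=CC=C` in the hydrogen member, `C=C/C=C/C(F)(F)F` in the trifluoromethyl member and `C=C/C=C/C` in the methyl member.

In all four, C6-C3 and C5-O9 form, and the reacting atoms make a ring of six atoms at the transition state. C3-O9 drops to a single bond, C6-C1 and C2-C5 each drop to a single bond, and C1-C2 rises to a double bond. The group that varies stands directly on C5, a reacting atom, and the aldehyde stays the same throughout. As drawn, the members fall into three kinds: C5 bears a second hydrogen in the hydrogen member, a carbon in the methyl and trifluoromethyl members, and a bromine atom in the bromo member.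

The forecaster judged that the diene would act as the nucleophile toward the aldehyde. It reasoned that positive charge would build at C5 and that whatever stabilised this charge should lower the barrier. The methyl group should stabilise that charge and would give the lowest barrier. The hydrogen member would have neither help nor penalty and should come second. Bromine should withdraw charge at C5 and would put the barrier above that of the hydrogen member. The trifluoromethyl group should withdraw strongly and would give the highest barrier.

The computed barriers come next. What follows is electronic energy at ωB97M-V/def2-TZVP on geometries from B3LYP-D3(BJ)/def2-SVP in the gas phase, with each barrier counted from the separated molecules, wherever nothing else is named. The blind forecast that the barriers would rise in the order the methyl member, the hydrogen member, the bromo member and the trifluoromethyl member does not hold: in rising order of the barrier in electronic energy above the separated molecules at ωB97M-V/def2-TZVP//B3LYP-D3(BJ)/def2-SVP in the gas phase: the methyl member, 19.7 kcal/mol; the bromo member, 22.1 kcal/mol; the hydrogen member, 23.6 kcal/mol; the trifluoromethyl member, 24.7 kcal/mol. The barriers cover a range of 5.0 kcal/mol between the lowest and the highest value of the barrier in electronic energy above the separated molecules at ωB97M-V/def2-TZVP//B3LYP-D3(BJ)/def2-SVP in the gas phase in the series.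

Which other quantity moves from member to member along with them? Charges are IAO charges and bond orders are Wiberg bond orders in the IAO basis, at B3LYP-D3(BJ)/def2-SVP. The first candidate is the C5-O9 distance: in rising order of the length of C5-O9 at the transition state: the hydrogen member, 2.06 Å, and the trifluoromethyl member, 2.06 Å, about the same; the methyl member, 2.13 Å, and the bromo member, 2.16 Å, about the same. Does that distance go along with the barrier?

Among the four members, in every pair that differs in both, the lower barrier in electronic energy above the separated molecules at ωB97M-V/def2-TZVP//B3LYP-D3(BJ)/def2-SVP in the gas phase goes with the longer C5-O9 distance at the transition state; in two further pairs the barrier differs though that distance does not.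

Now the reaction energy. The calculation gives a reaction energy of -32.5 kcal/mol in electronic energy between the separate, relaxed molecules of the two sides at ωB97M-V/def2-TZVP//B3LYP-D3(BJ)/def2-SVP in the gas phase for the bromo member. Beside it stands a reaction energy of -29.3 kcal/mol in electronic energy between the separate, relaxed molecules of the two sides at ωB97M-V/def2-TZVP//B3LYP-D3(BJ)/def2-SVP in the gas phase for the hydrogen member. Next comes a reaction energy of -29.5 kcal/mol in electronic energy between the separate, relaxed molecules of the two sides at ωB97M-V/def2-TZVP//B3LYP-D3(BJ)/def2-SVP in the gas phase for the trifluoromethyl member. The fourth figure is a reaction energy of -30.5 kcal/mol in electronic energy between the separate, relaxed molecules of the two sides at ωB97M-V/def2-TZVP//B3LYP-D3(BJ)/def2-SVP in the gas phase for the methyl member. Does the reaction energy go along with the barrier?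

Among the four members, in three of the four pairs that differ in both, the lower barrier in electronic energy above the separated molecules at ωB97M-V/def2-TZVP//B3LYP-D3(BJ)/def2-SVP in the gas phase goes with the lower reaction energy between the separate, relaxed molecules of the two sides, in the other one with the higher; in two further pairs the barrier differs though the reaction energy does not.

The charge on C5 comes next. In rising order of the charge on C5 at the transition state: the hydrogen member, -0.12 e; the bromo member, -0.09 e; the trifluoromethyl member, -0.05 e; the methyl member, 0.03 e. Does that charge go along with the barrier?

Among the four members, in four of the six pairs that differ in both, the lower barrier in electronic energy above the separated molecules at ωB97M-V/def2-TZVP//B3LYP-D3(BJ)/def2-SVP in the gas phase goes with the more positive charge on C5 at the transition state, in the other two with the more negative: the two do not go one way together.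

The remaining quantity is how evenly the two forming bonds change. In rising order of the synchronicity at the transition state: the bromo member, 0.64; the methyl member, 0.75; the trifluoromethyl member, 0.81, and the hydrogen member, 0.84, about the same. Member by member, the path can be read as well. The two forming bonds have made 39% of their change in bond order on average at the transition state of the bromo member, and the transition state of the bromo member is early. C6-C3 is further along than C5-O9 at the transition state of the bromo member. The two forming bonds have made 42% of their change in bond order on average at the transition state of the hydrogen member, and the transition state of the hydrogen member is central. The two forming bonds have made 43% of their change in bond order on average at the transition state of the trifluoromethyl member, and the transition state of the trifluoromethyl member is central. The two forming bonds have made 41% of their change in bond order on average at the transition state of the methyl member, and the transition state of the methyl member is central. At the transition state of the methyl member, C6-C3 is further along than C5-O9.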